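I keep looking at this step, `CO[C:7](=[CH2:6])[O:3][CH2:9]/[CH:8]=[CH:5]/c1ccc([N+](=O)[O-])cc1>>CO[C:7]([CH2:6][C@@H:5](c1ccc([N+](=O)[O-])cc1)[CH:8]=[CH2:9])=[O:3]`: how high is its barrier, and what does its transition state look like?

Good question, and we will take it slowly. The forecaster thought of the energy balance on seeing these structures. It reasoned that the step should be strongly exothermic, because an ester carbon-oxygen double bond would replace a carbon-carbon double bond and a weaker carbon-oxygen single bond.

Before we follow that thought, read the drawing with me, atom by atom. In the reactant, C6 is a methylene end with a double bond to C7. C7 carries a methoxy group and O3. O3 is joined to C9, C9 is joined to C8, and C8 has a double bond to C5. C5 carries the para-nitrophenyl group. Walk along that chain and you meet six atoms: C6, C7, O3, C9, C8 and C5. Its two ends are the atoms that meet. Now look at the product. C6-C5 is a new bond, and O3-C9 is lost. C7-O3 rises to a double bond, and this gives the ester group, which keeps its methoxy group. C6-C7 drops to a single bond. C8-C5 drops to a single bond as well, while C9-C8 rises to a double bond, and this gives the vinyl group on C5.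

As drawn, from left to right, this step is a Claisen-type [3,3]-sigmatropic rearrangement of an allyl vinyl or allyl aryl ether, sulfide or amine.

Now back to the forecaster. It reasoned that this release of energy should make the transition state early, placed toward the reactant side. The forming bond C6-C5 should then still be long, and the breaking bond O3-C9 should be stretched only moderately. The forecaster reasoned that the methoxy group on C7 would donate electron density into the reacting double bond. It expected the aryl group to stabilize the character developing at C5. From those two groups it expected a barrier below that of the parent rearrangement.

With those thoughts on the table, let us open the calculation and go one question at a time. A word on convention comes along with the energies: unless something else is named, an energy here is an electronic energy at ωB97M-V/def2-TZVP on geometries from B3LYP-D3(BJ)/def2-SVP in the gas phase and a barrier is counted from the reactant at its lowest located minimum.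

Start with the height of the pass. The calculation prices this step at a 24.5 kcal/mol barrier above the reactant at its lowest located minimum, in electronic energy at ωB97M-V/def2-TZVP//B3LYP-D3(BJ)/def2-SVP in the gas phase. The blind forecast of 26.0 kcal/mol for the barrier in electronic energy above the reactant at its lowest located minimum at ωB97M-V/def2-TZVP//B3LYP-D3(BJ)/def2-SVP in the gas phase turned out 1.5 kcal/mol too high, which counts as a hit. At the other end of the path stands a reaction energy of -34.0 kcal/mol between the reactant and the product, each at its lowest located minimum, in electronic energy at ωB97M-V/def2-TZVP//B3LYP-D3(BJ)/def2-SVP in the gas phase.

Next, go to the saddle point itself and measure the two bonds that the drawing singled out. The optimised structure has C6-C5 at 2.50 Å at the transition state. The forecast of 2.35 Å for C6-C5 turned out 0.15 Å too short, which counts as a hit. For scale, the finished bond appears as C6-C5 at 1.55 Å at the product end of the path. Then comes the breaking bond, which starts out as O3-C9 at 1.44 Å at the reactant end of the path. The saddle point has O3-C9 at 1.90 Å at the transition state. The forecast of 2.02 Å for O3-C9 turned out 0.12 Å too long, which counts as a hit.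

That leaves the look of the transition state. In the calculation the six reacting atoms form a ring in the chair shape. What sort of path leads there? The path runs in one stage. One more convention is needed now: the bond orders are of Wiberg's kind, in the IAO basis and the charges are IAO charges, at B3LYP-D3(BJ)/def2-SVP.

Let us take the bonds around that ring in pairs. The two that the drawing makes and breaks appear as C6-C5 with a bond order of 0.23 at the transition state and O3-C9 with a bond order of 0.45. The pair that ends as double bonds shows C7-O3 with a bond order of 1.33 and C9-C8 with a bond order of 1.36. The pair that ends as single bonds shows C6-C7 with a bond order of 1.48 and C8-C5 with a bond order of 1.52.

How far has each bond come, then? C6-C5 has covered 24% of the way to its product bond order, and O3-C9 has covered 51% of the way to its product bond order. Along the path C6-C5 lags behind O3-C9. On average the two forming and breaking bonds stand at 37% of their change in bond order at the transition state. The blind forecast that the transition state would be early holds: the transition state is early.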